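When the four-membered ring of `O=C1C=C(Cl)[C@@H]1F` springs open, which of two alkenes, Z or E, does the calculation favour?

Start with the drawing, as you can do this part yourself. With labels the molecule is `O=[C:5]1[CH:8]=[C:7](Cl)[C@@H:4]1F`. Walk round the ring and you meet four carbons: C5 carries the carbonyl oxygen, C8 carries a hydrogen, C7 carries the chlorine, and C4 carries the fluorine and a hydrogen. What has to happen for the ring to open? C5-C4 breaks. C5-C8 rises to a double bond. C7-C4 rises to a double bond. C8-C7 drops to a single bond.

Where, then, is the fork? Both paths change these same four bonds, and the atoms stay connected in the same way on each. The paths go by their names. One is the Z-alkene path, `O=[C:5]1[CH:8]=[C:7](Cl)[C@@H:4]1F>>O=[C:5]=[CH:8]/[C:7](Cl)=[CH:4]/F`. The other is the E-alkene path, `O=[C:5]1[CH:8]=[C:7](Cl)[C@@H:4]1F>>O=[C:5]=[CH:8]/[C:7](Cl)=[CH:4]\F`. Look closely at the two product sides and you will find that they differ at the C7-C4 double bond alone.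

That leaves you with open questions. How far has each path come at its transition state? How high is each barrier? What sets the two transition states apart?

Before we look at the bonds, one convention: bond orders are Wiberg bond orders in the IAO basis, at B3LYP-D3(BJ)/def2-SVP. Now take the Z-alkene path and look at the ring bond that is breaking. Its saddle point shows C5-C4 at 2.10 Å at the Z-alkene transition state. Turn to the E-alkene path, and the optimised structure has C5-C4 at 2.12 Å at the E-alkene transition state. And where on the path do these saddle points lie? In the calculation, the transition state is central in both paths.

Next come the energies, and both paths start from the one reactant. Here, unless something else is named, an energy here is an electronic energy at ωB97M-V/def2-TZVP on geometries from B3LYP-D3(BJ)/def2-SVP in the gas phase, and a barrier is counted from the reactant at its lowest located minimum. How high are the two barriers? From the Z-alkene path to the E-alkene path the barrier in electronic energy above the reactant at its lowest located minimum at ωB97M-V/def2-TZVP//B3LYP-D3(BJ)/def2-SVP in the gas phase goes up by 10.2 kcal/mol, from 25.0 kcal/mol to 35.2 kcal/mol. That settles our opening question: the Z-alkene path is favoured over the E-alkene path, of the paths computed.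

What separates the two transition states? Begin with the ring bond, setting the two structures side by side: C5-C4 at the Z-alkene transition state, 2.10 Å, and that bond at the E-alkene transition state, 2.12 Å, are about the same.

What about the product sides of the two paths? For these two alkenes, the reaction energy in electronic energy between the separate, relaxed molecules of the two sides at ωB97M-V/def2-TZVP//B3LYP-D3(BJ)/def2-SVP in the gas phase on the E-alkene path, -1.6 kcal/mol, is lower than that on the Z-alkene path, -0.1 kcal/mol.

One last look, this time at the level used for the geometries: the barrier in electronic energy above the reactant at its lowest located minimum at B3LYP-D3(BJ)/def2-SVP in the gas phase on the E-alkene path, 31.0 kcal/mol, is higher than that on the Z-alkene path, 21.0 kcal/mol.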